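Which bonds have to be made and broken in the step `Clc1ccc([N:4]=[N+:7]=[N-:8])cc1.Fc1cc(F)cc([C:9]#[N:3])c1>>Fc1cc(F)cc(-[c:9]2[n:4](-c3ccc(Cl)cc3)[n:7][n:8][n:3]2)c1`, named by their atom labels, and what stands at the reacting atoms?

The step drawn here, read from left to right, is a 1,3-dipolar cycloaddition of an organic azide to a cyano group.

The bonds to be made are N4-C9 and N8-N3, and the drawing shows no bond that breaks. These two new bonds join the two ends of the azide group to the two atoms of the cyano group. The left side holds two separate molecules. The azide is a benzene ring with a chlorine atom and, para to that chlorine, the azide group, a chain of three nitrogens. In that chain N4 is bonded to a ring carbon, N7 is the central atom with a formal positive charge, and N8 is the terminal atom with a formal negative charge. The nitrile is a benzene ring with the cyano group and two fluorine atoms, each meta to that group. C9 is bonded to a ring carbon, and N3 is the terminal atom of the cyano group.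

The right side is one molecule, a tetrazole, drawn with no formal charges. It holds a five-membered ring of one carbon and four nitrogens. Round that ring the atoms run C9, N4, N7, N8, N3. N4 carries the chlorophenyl group and C9 carries the difluorophenyl group, on neighbouring ring atoms. C9-N3, triple in the cyano group, and N7-N8, double in the azide group, stand in the product as bonds of the new ring.

Each reaction energy is taken between the separate, relaxed molecules of the two sides; the two levels differ in how the energy is computed, not in the structures: the geometries are those of B3LYP-D3(BJ)/def2-SVP; the comparison is of electronic energies in the gas phase.

From B3LYP/def2-SVP to B3LYP-D3(BJ)/def2-SVP this step's reaction energy goes from -20.5 kcal/mol to -28.5 kcal/mol: the reaction energy shifts by -8.0 kcal/mol.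

Over 31 counted steps of this class, the median shift is -6.8 kcal/mol and eight of ten fall between -8.5 kcal/mol and -5.7 kcal/mol; this step, one of those counted, lies inside that span.

For a further step of this class, take 6.8 kcal/mol off the value at B3LYP/def2-SVP, and the result estimates that step's reaction energy at B3LYP-D3(BJ)/def2-SVP, allowing 1.7 kcal/mol, as far as that span reaches from the median; that margin is on the change of level alone.

Worked on this step, -20.5 kcal/mol less 6.8 kcal/mol makes -27.3 kcal/mol; the value computed at B3LYP-D3(BJ)/def2-SVP is -28.5 kcal/mol, a gap of 1.2 kcal/mol, inside the margin; the rule aside, 8.0 kcal/mol separates the value at B3LYP/def2-SVP from the value at B3LYP-D3(BJ)/def2-SVP.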